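We begin at the reactant end of the path, with the two molecules as drawn: `CC[S@:3](=O)COC.C[C:5](=[O:2])[O:1][OH:4]>>CC[S@:3](=O)(COC)=[O:4].C[C:5]([OH:2])=[O:1]`. The step drawn here, read from left to right, is an oxidation of a sulfoxide to a sulfone by a peracid. The barrier is computed for the neutral sulfoxide and the neutral peracid in the gas phase, so it gives no rate, and this step alone does not show how a sulfoxide compares with its sulfide.

On the left, S3 carries one oxygen, an ethyl group and a methoxymethyl group. In the peracid, C5 carries a methyl group, the doubly bonded O2 and the singly bonded O1; O1 is joined to O4, and O4 carries H4. On the right, S3 carries a second oxygen, which is O4, and the acid has the former H4 on O2. Read off the drawing, S3-O4 forms and H4-O2 forms, while O4-O1 breaks and O4-H4 breaks. In the acid drawn on the right, C5-O2 drops to a single bond and O1-C5 rises to a double bond. So O4 leaves the chain of the peracid for S3, H4 passes from O4 to O2, and the atoms O1, C5 and O2 stay joined throughout. What stays open is the place of the transition state on the path and the order in which these four bonds change.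

What the drawing leaves open, the calculation takes up. The level is B3LYP-D3(BJ)/def2-SVP in the gas phase and the energies are given in electronic energy, unless something else is named; a barrier is counted from the complex of the two partners. Bond orders are Wiberg bond orders in the IAO basis and charges are IAO charges. Look at O4 and its bonds to S3, O1 and H4, and at H4-O2. 4% into the stretch of the path in which the bonds change, the electronic energy at B3LYP-D3(BJ)/def2-SVP in the gas phase stands at 8.6 kcal/mol above the complex of the two partners; S3-O4 is 2.44 Å long (bond order 0.09), H4-O2 is 1.78 Å long (0.09), O4-H4 is 0.99 Å long (0.75), O4-O1 is 1.48 Å long (0.87).

Where does the transition state lie on this path? 33% of the stretch of the path in which the bonds change lies before the transition state.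

How high does it stand? In the calculation, the climb comes out as a barrier of 12.6 kcal/mol in electronic energy above the complex of the two partners at B3LYP-D3(BJ)/def2-SVP in the gas phase. Beside it stands a barrier of 21.8 kcal/mol in electronic energy above the complex of the two partners at ωB97M-V/def2-TZVP//B3LYP-D3(BJ)/def2-SVP in the gas phase.

Is this transition state early or late? Early or late is judged here by the bond orders: on average the four forming and breaking bonds have come 21% of their way at the transition state (early under 40%, late over 60%), which makes it early; the place on the way, in per cent of the stretch, is a second measure.

Which bond has moved on most by then, O4-O1 or S3-O4? O4-O1 is further along than S3-O4 at the transition state. And how does O4-O1 compare with O4-H4? At the transition state, O4-O1 is further along than O4-H4.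

Do the four bonds change together or one after the other? Along the path S3-O4 lags behind O4-O1, and along the path O4-H4 lags behind S3-O4. For the pair around H4, along the path H4-O2 and O4-H4 change together. Along the path the bonds change in one stage.

At what places do O4-O1 and S3-O4 reach their midpoints? O4-O1 is half changed at 39% of the stretch of the path in which the bonds change, and S3-O4 is half changed at 59% of that stretch. And O4-H4 and H4-O2? O4-H4 is half changed at 88% of that stretch, and H4-O2 is half changed at 87% of that stretch.

Now look again at O4-H4 and H4-O2, then at S3-O4 and O4-O1. 74% into the stretch of the path in which the bonds change, the electronic energy at B3LYP-D3(BJ)/def2-SVP in the gas phase stands at 0.5 kcal/mol above the complex of the two partners; S3-O4 is 1.80 Å long (bond order 0.71), H4-O2 is 1.57 Å long (0.24), O4-H4 is 1.08 Å long (0.61), O4-O1 is 2.16 Å long (0.14). The path goes on beyond the point at 74% of that stretch: the energy there is still 64.0 kcal/mol above the minimum at the product end of the path. The step comes with a reaction energy of -63.5 kcal/mol in electronic energy between the minima at the two ends of the path at B3LYP-D3(BJ)/def2-SVP in the gas phase. Oxidised sulfur needs a larger basis than def2-SVP. With the geometries unchanged, a better level, ωB97M-V/def2-TZVP, gives this step a reaction energy of -77.3 kcal/mol.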